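`[C:5]([N:8]1[C@H:3](CCC[CH2:2]1)[c:1]1nc(no1)-c1cccc(F)c1)([c:4]1c(cc(F)c[cH:6]1)F)=[O:7]`

Sitting on the carbonyl carbon C5 are O7 and a difluorophenyl ring joined through C4, with one fluorine ortho to C4, one para to it, and C6 as the bare ortho position. On N8 sit C2 and C3 of a piperidine ring, so the amide nitrogen lies inside the ring and the carbonyl stands outside it. C2 is a ring methylene, while C3 carries an oxadiazole through C1, and that oxadiazole holds a fluorophenyl ring on its far side. The whole molecule is `[C:5]([N:8]1[C@H:3](CCC[CH2:2]1)[c:1]1nc(no1)-c1cccc(F)c1)([c:4]1c(cc(F)c[cH:6]1)F)=[O:7]`. The motion is a rotation about the carbon-nitrogen bond of a tertiary amide. C2 and C3 trade places: C2 is on the side of O7 in the form it leaves, C3 in the form it reaches. The source of the geometries and energies is the neural network potential OrbMol v2.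

The forecaster read C5-N8 as a true amide bond and saw that turning it broke the donation of the nitrogen lone pair into the carbonyl; the drawing, the kind of step and a note on the starting form were in hand, and no number. Taking simple tertiary amides in the gas phase as the yardstick, the forecaster looked for what brought that cost down: the aryl group on C5 competed for the carbonyl and could conjugate better with it at the saddle, and C2 and C3 strained the ground state by pressing against the aryl group and O7. The electron-poor oxadiazole on C3 made N8 a slightly poorer donor, while the ortho fluorine turned the ring out of the carbonyl plane in the minima, which limited the aryl effect but kept the crowding modest. At the saddle the forecaster pictured N8 going pyramidal and its lone pair leaving conjugation, which stretched C5-N8 toward a single bond. The end forms looked close in energy, with the oxadiazole axial on the piperidine ring in both to escape strain against the amide plane. The end form put the more substituted C3 against the small oxygen rather than the bulky aryl group, which favoured it a little. Repulsion between the carbonyl oxygen and the heteroaryl lone pairs, along with the lost aryl-heteroaryl contact, took some of that gain back, and the forecaster settled on an end form slightly downhill.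

OrbMol v2 imitates ωB97M-V with def2-TZVPD. Here is what came out, starting at the axis. C5-N8 goes from 1.37 Å in the form it leaves to 1.43 Å at the transition state and to 1.36 Å in the form it reaches. The guess of 1.44 Å for the axis at the saddle point lay 0.01 Å too long. The sum of the three bond angles at N8 moves from 357° through about 340° in the transition structure to 358°. At the transition state both groups on N8 lean toward O7, one on each face of the carbonyl plane. The torsions follow C2 and C3 round the axis. At the transition state the torsion angle O7-C5-N8-C2 comes to 64°; it is about 0° in the form it leaves and about 165° in the form it reaches. The torsion angle O7-C5-N8-C3 is about -160° in the form it leaves, -67° in the transition state and about 0° in the form it reaches. Now the neighbours on the carbonyl side and on the ring. A turn about C5-C4 comes with the motion, and the tilt about C5-C4, counted from flat, is about 50° in the form it leaves, about 25° in the transition structure and about 50° in the form it reaches. C5-C4 runs from 1.50 Å through 1.49 Å in the transition state to 1.50 Å. C3-C1 turns as well on the way. The energies come next. Barriers start from the first minimum, in gas-phase electronic energy. The path climbs over a 14.8 kcal/mol barrier. The barrier rests on a single starting conformer. The guess of 14.5 kcal/mol for the barrier came out 0.3 kcal/mol too low. The same profile gives 16.9 kcal/mol for the reverse step. The second minimum sits 2.1 kcal/mol below the first. The guess for end minus start, -0.5 kcal/mol, came out 1.6 kcal/mol too high. Only one of the two ways over the top was followed.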